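What happens when the substrate meets the methyl acrylate, and what is the barrier?

Look first at the step as drawn: `c1cc(ccc1OC)[C@]1(O)C[C@@H]([CH2:8])NC1.[CH2:4]=[CH:2]C(OC)=O>>C(=O)(OC)[CH:2][CH2:4][CH2:8][C@@H]1C[C@](c2ccc(OC)cc2)(O)CN1`. In the substrate, C8 is a methylene end on a carbon of a five-membered ring, and that ring carbon is bonded to the ring nitrogen. In the methyl acrylate, C4 is the terminal carbon of the double bond and carries only hydrogens, while C2 carries the ester group.

What happens here is an attack of a carbon radical on an alkene that carries an acceptor group.

C8-C4 forms as the new bond, and C4-C2 falls to a single bond.

From the structures, the forecaster reasoned that C8 would be a fairly nucleophilic alkyl radical. Charge transfer from that radical into the acceptor orbital of the alkene should lower the barrier. The forecaster assumed that weak contacts among the hydroxyl group, the ring amine hydrogen, the aryl ring and the ester group would be partly lost at the saddle point. Losing them should add to the barrier. The forecaster reasoned that the step should release energy and come early, with a long forming bond.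

Now the transition state. The computed structure has C8-C4 at 2.33 Å at the saddle and C4-C2 at 1.35 Å at the saddle. The guess of 2.29 Å for C8-C4 lay 0.04 Å too short. For comparison, the alkene carbons show a C4-C2 length of 1.32 Å at the reactant end of the path. The product side shows C8-C4 measuring 1.54 Å at the path's end and C4-C2 at 1.48 Å at the end of the path.

What does the climb cost? Gas-phase electronic energy is meant, measured from the complex of the two partners. The neural network potential OrbMol v2 yielded both energies and geometries. The calculation finds a barrier of 9.3 kcal/mol. The blind guess of 7.5 kcal/mol for the barrier proved 1.8 kcal/mol too low. For the whole step, the balance is a -23.9 kcal/mol reaction energy, from one end of the path to the other. One conformer and arrangement of the partners was followed, and a lower one may exist. The potential mimics ωB97M-V/def2-TZVPD. A hydrogen bond that is not drawn joins a hydroxyl hydrogen of the substrate to a carbonyl oxygen of the methyl acrylate at the start.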